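When these two molecules meet, which one gives up electrons, and how high is the barrier on the way to the ring? The step as drawn is `C/[N+:6]([CH2-:5])=[CH:8]\C#N.C[N:2]=[CH2:7]>>C[N:6]1[CH2:5][N:2](C)[CH2:7][C@H:8]1C#N`. As drawn, from left to right, this step is a 1,3-dipolar cycloaddition of an azomethine ylide to an imine. Partner A is `[CH2-:5]/[N+:6](C)=[CH:8]/C#N`, which bears C5, N6 and C8, and partner B is `[CH2:7]=[N:2]C`, which bears N2 and C7.

Read the drawing with care. In partner A, N6 carries a formal positive charge and a methyl group, C5 is a methylene end with a formal negative charge, and C8 bears the cyano group. In partner B, N2 carries a methyl group and is double-bonded to C7. Partner A offers C5 and C8 as its two ends, and partner B offers N2 and C7, so C5 must meet N2 and C8 must meet C7. Two bonds form: C8-C7 and C5-N2. C7-N2 drops to a single bond, and so does N6-C8. The product has a five-membered ring.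

What has to be known now? Do the bonds change in one stage, or does the path pass through an intermediate? How long are the new contacts at the saddle point, and how far has each come there?

The saddle point, with a single imaginary frequency of 321i cm-1, has C8-C7 at 2.42 Å and C5-N2 at 2.15 Å at the transition state. The finished ring has C8-C7 at 1.56 Å at the product end of the path and C5-N2 at 1.48 Å. How much bonding do those distances carry? The bond orders are of Wiberg's kind, in the IAO basis and the charges are IAO charges, at B3LYP-D3(BJ)/def2-SVP. The saddle point carries C8-C7 with a bond order of 0.27 at the transition state and C5-N2 with a bond order of 0.32. Among the bonds already present stand C7-N2 with a bond order of 1.65 and C5-N6 with a bond order of 1.41. The bond order of C8-C7 at the transition state, 0.27, and that of C5-N2, 0.32, are about the same. On average the two forming bonds stand at 28% of their change in bond order at the transition state, and the path has a synchronicity of 0.91 at the transition state. This is an early transition state, and along the path the bonds change in one stage.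

Which partner gives electrons, then? Partner A has given up 0.08 e of charge at the transition state, and partner B has taken up 0.08 e of charge at the transition state. On the frontier orbitals, the gap from the HOMO of partner A to the LUMO of partner B at B3LYP-D3(BJ)/def2-SVP, 5.0 eV, is smaller than the gap from the HOMO of partner B to the LUMO of partner A at B3LYP-D3(BJ)/def2-SVP, 5.4 eV.

Now the height. What follows is free energy (low modes after Grimme, 1 M) at ωB97M-V/def2-TZVP on geometries from B3LYP-D3(BJ)/def2-SVP in the gas phase, with each barrier counted from the separated molecules, wherever nothing else is named. In the calculation, keeping the structures of the saddle point and of the minima on both sides as B3LYP-D3(BJ)/def2-SVP gave them, the barrier in free energy (low modes after Grimme, 1 M) above the separated molecules in the gas phase is 12.1 kcal/mol at B3LYP-D3(BJ)/def2-SVP, 12.2 kcal/mol at M06-2X/6-31G(d), 10.8 kcal/mol at PBE0-D3(BJ)/def2-SVP, 13.5 kcal/mol at ωB97X-D/def2-SVP and 15.1 kcal/mol at ωB97M-V/def2-TZVP. Does a continuum around the molecules move that barrier? Going from the gas phase to the SMD (solvation model based on density) continuum model of acetonitrile at B3LYP-D3(BJ)/def2-SVP, in electronic energy, raises the barrier, counted from the separated molecules, by 1.2 kcal/mol. For the other medium, going from the gas phase to the SMD (solvation model based on density) continuum model of toluene at B3LYP-D3(BJ)/def2-SVP, in electronic energy, moves the barrier, counted from the separated molecules, by 0.6 kcal/mol: the two values count as about the same.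

And where does the step end? The calculation arrives at a reaction energy of -38.1 kcal/mol between the separate, relaxed molecules of the two sides, in free energy (low modes after Grimme, 1 M) at ωB97M-V/def2-TZVP//B3LYP-D3(BJ)/def2-SVP in the gas phase.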